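The question is what happens when the ring of `CC(=O)O[C:9]1=[CH:8][CH2:7][N:6]=[N:1][CH2:5]1` loses dinitrogen: how high is the barrier, where does the transition state lie, and how do the two carbon-nitrogen bonds part?

The ring has six atoms, C9, C8, C7, N6, N1 and C5. An acetoxy group sits on C9 through its oxygen, and C9 carries the ring's carbon-carbon double bond to C8. C7 is a methylene carbon between C8 and N6. C5 is a methylene carbon between C9 and N1. N6 and N1 are joined by a double bond, so the azo unit lies opposite the alkene in the ring. Two bonds must break, C7-N6 and C5-N1. The two nitrogens leave as dinitrogen, C7-C8 rises to a double bond, C9-C5 rises to a double bond, and C8-C9 drops to a single bond. The carbon fragment that remains is the diene `C=CC(=C)OC(C)=O`.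

From these structures one would expect a single cycloreversion in which the six ring electrons reorganise into the diene and dinitrogen. The forecaster reasoned that the new triple bond would be very stable, so the step should release much energy. It expected a barrier lower than that of an all-carbon ring opening in the same way. The forecaster argued that the oxygen on C9 would donate into the double bond to C8. Positive character at C7 would then spread over C7, C8 and C9 with the oxygen at the end of that unit, whereas positive character at C5 would put the oxygen on the central carbon. On these grounds C7-N6 should stretch before C5-N1. The large release of energy should also place the transition state early, with both bonds only partly stretched. The path should run through one transition state, with no intermediate and no second event.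

Now the path itself, from the reactant end. Barriers are counted from the minimum at the reactant end of the path; unless something else is named they are given in electronic energy, in the gas phase, at B3LYP-D3(BJ)/def2-SVP. Throughout, by bond order is meant the Wiberg bond order in the IAO basis, by charge the IAO charge.

The atoms to watch are the two methylene carbons that hold the nitrogens, and at 4% of the stretch of the path in which the bonds change the electronic energy at B3LYP-D3(BJ)/def2-SVP in the gas phase is 3.6 kcal/mol above the minimum at the reactant end of the path, with C7-N6 at 1.59 Å (bond order 0.88), C5-N1 at 1.60 Å (0.87).

How high is the summit? The calculation finds a barrier in electronic energy above the minimum at the reactant end of the path at B3LYP-D3(BJ)/def2-SVP in the gas phase that comes to 10.3 kcal/mol. Beside it stands a barrier in electronic energy above the minimum at the reactant end of the path at ωB97M-V/def2-TZVP//B3LYP-D3(BJ)/def2-SVP in the gas phase that comes to 13.2 kcal/mol. On the height of the summit, the blind forecast of 27.0 kcal/mol for the barrier in electronic energy above the minimum at the reactant end of the path at B3LYP-D3(BJ)/def2-SVP in the gas phase was 16.7 kcal/mol too high.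

Where does the summit lie? The transition state comes at 29% of the stretch of the path in which the bonds change. The blind forecast that the transition state would be early holds: judged by how far the bond changes have come, the transition state is early.

Do the two carbon-nitrogen bonds part in sequence? At the transition state, C5-N1 and C7-N6 are about equally far along. C7-N6 reaches half of its change at 36% of the stretch of the path in which the bonds change, and C5-N1 reaches half of its change at 36% of that stretch. As for their sequence, the blind forecast that C7-N6 would change before C5-N1 along the path does not hold: along the path C7-N6 and C5-N1 change together.

Past the summit the same two bonds are the ones to look at again, and at 50% of the stretch of the path in which the bonds change the electronic energy at B3LYP-D3(BJ)/def2-SVP in the gas phase is 2.9 kcal/mol above the minimum at the reactant end of the path, with C7-N6 at 2.06 Å (bond order 0.28), C5-N1 at 2.06 Å (0.29).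

The blind forecast that the path would run in one stage holds: the path runs in one stage.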